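Question: in the reaction `FC(F)(F)[C:1]1=[C:8](C(F)(F)F)[C@:4]2(c3ccc(Br)cc3)O[C@H:6]1[CH:3]=[CH:9]2>>FC(F)(F)[c:1]1[c:8](C(F)(F)F)[c:4](-c2ccc(Br)cc2)o[cH:6]1.[CH:9]#[CH:3]`, which bonds change between the labelled atoms, and what barrier does the calculation assign to the step?

Two trifluoromethyl groups sit on the reacting carbons C1 and C8, one on each, and these two atoms are joined by a double bond. C8 is bonded to C4, a bridgehead that carries the para-bromophenyl group and the bridging oxygen. C1 is bonded to C6, the other bridgehead, which carries a hydrogen and the same oxygen. The oxygen spans a six-membered carbon ring as a one-atom bridge. The remaining two ring carbons, C3 and C9, share the second double bond and carry one hydrogen each; C3 is attached to C6, and C9 to C4. As drawn, from left to right, this step is a retro-Diels-Alder loss of an alkyne from a 7-oxanorbornadiene to a furan.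

Two bonds break: C4-C9 and C6-C3. Each is a single bond from a bridgehead to a carbon of the hydrogen-bearing double bond. The two carbons C3 and C9 leave with their hydrogens, and C3-C9 rises to a triple bond in acetylene. In the other fragment, C4-C8 rises to a double bond, C1-C6 rises to a double bond, and C8-C1 drops to a single bond. Both carbon-oxygen bonds stay in place. The new ring is a five-membered furan whose oxygen is the former bridge, with the two trifluoromethyl groups on neighbouring ring carbons, the bromophenyl group on C4 and a hydrogen on C6.

Geometries from B3LYP-D3(BJ)/def2-SVP; on them electronic energies in the gas phase, barriers from the reactant at its lowest located minimum. At M06-2X/def2-TZVP this step's barrier is 35.2 kcal/mol, at ωB97M-V/def2-TZVP 39.7 kcal/mol: a move by +4.5 kcal/mol. In its class, 153 steps computed alike, the same change comes to +3.8 kcal/mol in the median and to between +3.4 kcal/mol and +4.3 kcal/mol in eight of ten: this step lies over the upper end of that span. What to allow for on a next step of this class computed alike: 0.5 kcal/mol around the barrier at M06-2X/def2-TZVP with the class's median added, as in eight of ten or more of these steps. For this step the sum is 39.0 kcal/mol and the barrier at ωB97M-V/def2-TZVP 39.7 kcal/mol: 0.7 kcal/mol apart, outside the allowance.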